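`CC(C)[C:8]#[N+:5][O-:9].CCN(C)[C:7]#[N:2]`

The ring in which the bonds change has five atoms, C8, N5, O9, C7 and N2, and the reaction that closes it is `CC(C)[C:8]#[N+:5][O-:9].CCN(C)[C:7]#[N:2]>>CCN(C)[c:7]1[o:9][n:5][c:8](C(C)C)[n:2]1`. The step drawn here, read from left to right, is a 1,3-dipolar cycloaddition of a nitrile oxide to a cyano group. Partner A is `CC(C)[C:8]#[N+:5][O-:9]`, which bears N5, C8 and O9, and partner B is `CCN(C)[C:7]#[N:2]`, which bears N2 and C7.

As drawn, C8 carries the isopropyl group and is triply bonded to N5, which bears the positive formal charge and is joined to O9, which bears the negative one. In the other molecule, C7 is triply bonded to N2 and carries an amino nitrogen with an ethyl and a methyl group. Two bonds form. C8-N2 joins the isopropyl-bearing carbon of partner A to the terminal nitrogen of partner B, and O9-C7 joins the oxygen of partner A to the carbon of partner B that bears the amino nitrogen. The product ring runs O9, N5, C8, N2, C7 and back to O9.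

Several questions are open. Do the two new bonds change in one stage or in two, and in what sequence? How long are they at the transition state, and how far has each come? What happens to N5-O9, C8-N5 and N2-C7, which are present on both sides of the arrow? Does either partner give electrons to the other?

By bond order is meant the Wiberg bond order in the IAO basis, by charge the IAO charge, at B3LYP-D3(BJ)/def2-SVP. Along the path the bonds change in one stage, and along the path C8-N2 changes before O9-C7. The optimised saddle point shows lengths of 2.04 Å for C8-N2 and 2.35 Å for O9-C7 at the transition state. The product has C8-N2 measuring 1.37 Å at the product end of the path and O9-C7 measuring 1.34 Å. In terms of bonding, the saddle point has C8-N2 with a bond order of 0.30 at the transition state and O9-C7 with a bond order of 0.18. C8-N2 stands at 24% of its change in bond order, and O9-C7 stands at 16% of its change in bond order. The two forming bonds have made 20% of their change in bond order on average. This is an early transition state. The three bonds present in the partners show N5-O9 with a bond order of 1.33 at the transition state, C8-N5 with a bond order of 2.15 and N2-C7 with a bond order of 2.45.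

Turning to the flow of electrons, we can compare the frontier orbitals of the separate partners: the gap from the HOMO of partner A to the LUMO of partner B at B3LYP-D3(BJ)/def2-SVP, 7.7 eV, is larger than the gap from the HOMO of partner B to the LUMO of partner A at B3LYP-D3(BJ)/def2-SVP, 7.2 eV. At the saddle point itself, the calculation assigns a net charge of -0.01 e on partner A at the transition state and a net charge of 0.01 e on partner B at the transition state.

How high is the climb to this point, and where does the step end? The setting, unless another is named: electronic energy with zero-point energy, ωB97M-V/def2-TZVP//B3LYP-D3(BJ)/def2-SVP, the gas phase, with a barrier measured from the complex of the two partners. The calculation gives a barrier that comes to 18.2 kcal/mol above the complex of the two partners, in electronic energy with zero-point energy at ωB97M-V/def2-TZVP//B3LYP-D3(BJ)/def2-SVP in the gas phase. The step ends with a reaction energy of -58.1 kcal/mol between the minima at the two ends of the path, in electronic energy with zero-point energy at ωB97M-V/def2-TZVP//B3LYP-D3(BJ)/def2-SVP in the gas phase.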